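Bonds to make and break in `C[C:1](=O)[C@:2]1(C)[CH:4]=[CH:3][C:6](C(F)(F)F)=[CH:8]1>>C[C:1](=O)[C@@H:8]1[C:2](C)=[CH:4][CH:3]=[C:6]1C(F)(F)F`: C1-C8 forms and C1-C2 breaks. C1 is the acetyl carbon. In the reactant it is bonded to C2, the ring carbon that also carries the methyl group, and in the product it is bonded to C8, the ring carbon with one hydrogen, next to C6 and its trifluoromethyl group. C2 and C8 are directly bonded in the five-membered ring, so the acetyl group travels to a neighbouring ring atom. The stereocentre is C2 in the reactant and C8 in the product.

The ring's double bonds have to change places too. C2-C4 rises to a double bond and C6-C3 rises to a double bond, while C3-C4 drops to a single bond and C8-C6 drops to a single bond.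

As drawn, from left to right, this step is a [1,5]-sigmatropic shift of an acyl group around a cyclopentadiene ring.

The saddle point and the minima on both sides were optimised at B3LYP-D3(BJ)/def2-SVP, and every other level here is a single point on those geometries. Open questions for later: how high is the saddle point at the level of the geometries? Does the product end up below the reactant? And how much does each single point change the barrier?

Energies are given in electronic energy at B3LYP-D3(BJ)/def2-SVP in the gas phase, unless something else is named, and a barrier is counted from the reactant at its lowest located minimum. The calculation gives a 24.4 kcal/mol barrier in electronic energy above the reactant at its lowest located minimum at B3LYP-D3(BJ)/def2-SVP in the gas phase. For the step as a whole, there is a reaction energy in electronic energy between the separate, relaxed molecules of the two sides at B3LYP-D3(BJ)/def2-SVP in the gas phase that comes to -5.2 kcal/mol.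

Next on my list is PBE0-D3(BJ)/def2-SVP, with the same basis set in its name. For this acetyl transfer it yields a 24.0 kcal/mol barrier in electronic energy above the reactant at its lowest located minimum at PBE0-D3(BJ)/def2-SVP//B3LYP-D3(BJ)/def2-SVP in the gas phase. Reactant and product are separated by a reaction energy in electronic energy between the separate, relaxed molecules of the two sides at PBE0-D3(BJ)/def2-SVP//B3LYP-D3(BJ)/def2-SVP in the gas phase that comes to -5.1 kcal/mol. Against the level of the geometries, in electronic energy in the gas phase, the change from B3LYP-D3(BJ)/def2-SVP to PBE0-D3(BJ)/def2-SVP//B3LYP-D3(BJ)/def2-SVP moves the barrier, counted from the reactant at its lowest located minimum, by 0.4 kcal/mol, which counts as about the same.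

The remaining single points use ωB97M-V/def2-TZVP. Here the acetyl transfer has a 27.4 kcal/mol barrier in electronic energy above the reactant at its lowest located minimum at ωB97M-V/def2-TZVP//B3LYP-D3(BJ)/def2-SVP in the gas phase. The two sides of the step come out with a reaction energy in electronic energy between the separate, relaxed molecules of the two sides at ωB97M-V/def2-TZVP//B3LYP-D3(BJ)/def2-SVP in the gas phase that comes to -3.4 kcal/mol. Against the level of the geometries, in electronic energy in the gas phase, the change from B3LYP-D3(BJ)/def2-SVP to ωB97M-V/def2-TZVP//B3LYP-D3(BJ)/def2-SVP raises the barrier, counted from the reactant at its lowest located minimum, by 3.0 kcal/mol.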